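Ethoxycarbonyl member: `CCOC(=O)[C@@H:2]([CH:6]=[CH2:3])[N+:9](C)(C)[O-:8]>>CCOC(=O)/[CH:2]=[CH:6]/[CH2:3][O:8][N:9](C)C`. Isopropyl member: `CC(C)[C@H:2]([CH:6]=[CH2:3])[N+:9](C)(C)[O-:8]>>CC(C)/[CH:2]=[CH:6]/[CH2:3][O:8][N:9](C)C`. Taken from left to right as drawn, each of the two reactions is a [2,3]-Meisenheimer rearrangement of an allylic amine oxide.

One group separates the two structures: the ethoxycarbonyl member carries an ethoxycarbonyl group on C2 where the isopropyl member carries an isopropyl group. On the left-hand side of each reaction stands an amine oxide. Its C2 bears one hydrogen, the varied group, a vinyl unit with C6 as its inner carbon and C3 as its methylene end, and the nitrogen N9. N9 carries two methyl groups and the oxygen O8, with a formal positive charge on N9 and a formal negative charge on O8. On the right-hand side stands a neutral molecule, in which the chain runs from C2 through C6 and C3 to O8 and N9. The new bond is C3-O8, and C2-N9 is lost. C6-C2 rises to a double bond, drawn trans, and C3-C6 drops to a single bond. On both sides the varied group sits on C2, itself an atom whose bonds change: on the left-hand side C2 holds N9, and on the right-hand side it is a carbon of the double bond. From C3-O8 the group is further off, with C2 and C6 lying between it and C3.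

The same structures, those optimised in the gas phase, are used in both media; reaction energies are ranked with their signs, the more negative being the lower, and not ranked at 1.0 kcal/mol or less apart; one definition serves both members: right-hand side less left-hand side, taken between the reactant and the product, each at its lowest located minimum; what is compared throughout is the electronic reaction energy at B3LYP-D3(BJ)/def2-SVP. In the gas phase, -20.6 kcal/mol is computed as the reaction energy of the ethoxycarbonyl member, -17.4 kcal/mol as that of the isopropyl member; the difference comes to 3.2 kcal/mol, and the lower value belongs to the ethoxycarbonyl member. Taken in a conductor-like polarizable continuum model of acetonitrile, the reaction energy is -14.2 kcal/mol in the ethoxycarbonyl member's case and -11.1 kcal/mol in the isopropyl member's; the difference comes to 3.1 kcal/mol, and the lower value belongs to the ethoxycarbonyl member. On paper, the isopropyl member's reaction forwards and the ethoxycarbonyl member's backwards add up to an exchange, whose energy is the isopropyl member's reaction energy less the ethoxycarbonyl member's. As the medium changes, the ethoxycarbonyl member's reaction energy shifts by +6.4 kcal/mol, the isopropyl member's by +6.3 kcal/mol; the difference reads +3.2 kcal/mol in the gas phase and +3.1 kcal/mol in the conductor-like model of acetonitrile and so changes by 0.1 kcal/mol. For this class the count runs over 128 pairs, which draw on 81 reactions: one reaction energy shifts by 6.6 kcal/mol and a pair's difference by 0.8 kcal/mol (median sizes); in eight pairs out of ten the difference changes by 1.3 kcal/mol at most; ranking is possible in the gas phase for 81 pairs: in the conductor-like model of acetonitrile the ranking comes out the same in 72, opposite in none, too close to call in 9; this pair is one of the pairs counted for the class. For a pair of the class that was not counted, the difference in the gas phase serves as the estimate in the conductor-like model of acetonitrile, to within 1.3 kcal/mol eight times out of ten; in 72 of the 81 ranked pairs the lower member stays the same; single reaction energies are shifted at least twice as much, 6.6 kcal/mol against 0.8 kcal/mol in the median; agreement between the two settings is counted; the accuracy of the continuum model is a separate matter. The rule, applied to this pair, misses by 0.1 kcal/mol, within the 1.3 kcal/mol allowed; and the ethoxycarbonyl member keeps the lower reaction energy from the gas phase to the conductor-like model of acetonitrile.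

How often such an estimate holds was counted on some computed cases of the class; for further cases it may hold less often.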